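`C[N-:1][N+:8]#[C:2]C(F)(F)F.COCC[C:4]#[CH:3]`

The ring in which the bonds change has five atoms, N1, N8, C2, C4 and C3, and the reaction as drawn sets them out: `C[N-:1][N+:8]#[C:2]C(F)(F)F.COCC[C:4]#[CH:3]>>COCC[c:4]1[c:2](C(F)(F)F)[n:8][n:1](C)[cH:3]1`. The step drawn here, read from left to right, is a 1,3-dipolar cycloaddition of a nitrile imine to an alkyne. In the first partner, N1 bears the methyl group and a formal negative charge, N8 bears a formal positive charge, and C2 carries the trifluoromethyl group. In the second partner, C3 is the terminal carbon of the triple bond, with its hydrogen, and C4 carries the methoxyethyl chain. Two new bonds, C2-C4 and N1-C3, close the ring.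

How high is the climb to the saddle point of this step? To which kind of energy does a quoted number belong, and from which zero is it counted? One saddle point stands behind every number that comes next. A first value needs a convention: unless something else is named, an energy here is an electronic energy at ωB97M-V/def2-TZVP on geometries from B3LYP-D3(BJ)/def2-SVP in the gas phase and a barrier is counted from the separated molecules. On that convention the calculation places a 9.8 kcal/mol barrier in electronic energy above the separated molecules at ωB97M-V/def2-TZVP//B3LYP-D3(BJ)/def2-SVP in the gas phase.

The next kind of energy carries the zero-point energy, and with it the step has a 10.4 kcal/mol barrier in electronic energy with zero-point energy above the separated molecules at ωB97M-V/def2-TZVP//B3LYP-D3(BJ)/def2-SVP in the gas phase. Enthalpy comes next, with a 10.2 kcal/mol barrier in enthalpy above the separated molecules at ωB97M-V/def2-TZVP//B3LYP-D3(BJ)/def2-SVP in the gas phase. The harmonic treatment of free energy brings a 24.0 kcal/mol barrier in free energy (harmonic, 1 atm) above the separated molecules at ωB97M-V/def2-TZVP//B3LYP-D3(BJ)/def2-SVP in the gas phase. Treating the low modes after Grimme yields a 24.4 kcal/mol barrier in free energy (low modes after Grimme, 1 atm) above the separated molecules at ωB97M-V/def2-TZVP//B3LYP-D3(BJ)/def2-SVP in the gas phase. The standard state of a free energy for dissolved molecules is a reference concentration at which each species is taken to stand, in place of the reference pressure of a gas. With that reference the harmonic treatment shows a 22.1 kcal/mol barrier in free energy (harmonic, 1 M) above the separated molecules at ωB97M-V/def2-TZVP//B3LYP-D3(BJ)/def2-SVP in the gas phase. The Grimme treatment, under the same reference, shows a 22.5 kcal/mol barrier in free energy (low modes after Grimme, 1 M) above the separated molecules at ωB97M-V/def2-TZVP//B3LYP-D3(BJ)/def2-SVP in the gas phase.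

From where else can the climb be counted? Two partners offer a second zero, the complex that they form, which is the minimum at the reactant end of the path. That choice brings a 12.4 kcal/mol barrier in electronic energy above the complex of the two partners at ωB97M-V/def2-TZVP//B3LYP-D3(BJ)/def2-SVP in the gas phase. The free energy from this minimum, in its harmonic form, appears as a 16.5 kcal/mol barrier in free energy (harmonic, 1 atm) above the complex of the two partners at ωB97M-V/def2-TZVP//B3LYP-D3(BJ)/def2-SVP in the gas phase. With the low modes after Grimme, the same saddle point stands at a 14.4 kcal/mol barrier in free energy (low modes after Grimme, 1 atm) above the complex of the two partners at ωB97M-V/def2-TZVP//B3LYP-D3(BJ)/def2-SVP in the gas phase.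

Where does the step lead? The path has a reaction energy of -109.4 kcal/mol in electronic energy between the minima at the two ends of the path at B3LYP-D3(BJ)/def2-SVP in the gas phase. It also has a reaction energy of -112.4 kcal/mol in electronic energy between the minima at the two ends of the path at ωB97M-V/def2-TZVP//B3LYP-D3(BJ)/def2-SVP in the gas phase.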